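`C[N+:8](=[CH2:6])[N-:3]C(=O)C(F)(F)F.c1cc([C:7]#[CH:9])ccn1`

To the forecaster, the first thing in these structures was a three-atom unit, C6, N8 and N3, with a reactive end at either side.

The step as drawn is `C[N+:8](=[CH2:6])[N-:3]C(=O)C(F)(F)F.c1cc([C:7]#[CH:9])ccn1>>C[N:8]1[CH2:6][C:7](c2ccncc2)=[CH:9][N:3]1C(=O)C(F)(F)F`. As drawn, from left to right, this step is a 1,3-dipolar cycloaddition of an azomethine imine to an alkyne. Partner A is `[CH2:6]=[N+:8](C)[N-:3]C(=O)C(F)(F)F`, which bears N3, C6 and N8, and partner B is `[CH:9]#[C:7]c1ccncc1`, which bears C7 and C9.

What can be read off the drawing? N3 carries a negative formal charge and the trifluoroacetyl group. N8 carries a positive formal charge and a methyl group, and C6 is a methylene end joined to N8 by a double bond. C7 bears the pyridine ring, and C9 is the terminal carbon of the triple bond. C6-C7 and N3-C9 form. C6-N8 drops to a single bond, and C7-C9 is drawn triple on the left and double on the right. The methyl group stays on N8, the trifluoroacetyl group stays on N3 and the pyridine ring stays on C7. The product is drawn with a five-membered ring.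

Which of the two new bonds should be shorter at the transition state? The forecaster reasoned that the trifluoroacetyl group would weaken N3 as a nucleophile and leave the donor character on C6, mistaking C6 for the nucleophilic end, which in an azomethine imine is the terminal nitrogen, N3. It also mistook C7 for the electrophilic carbon, which in this alkyne is the terminal C9, when it expected the pyridyl group to polarize the triple bond so that the attack of C6 on C7 would lead. The bond from N3 to C9 should then trail. The forecaster concluded that C6-C7 should be shorter than N3-C9.

How high should the climb be? The forecaster reasoned that both partners would be electron-poor and would lack a strong donor-acceptor match. It also expected a cost for bending the linear triple bond. Those two points led it to a barrier that would not be low, counted from the weakly bound complex.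

Where on the path should the transition state stand? The forecaster pictured forming bonds that would still be long and a ring that would still be open. It concluded that the transition state should be central.

Now the saddle point itself, and C6-C7. The optimised structure has C6-C7 at 2.28 Å at the transition state. The forecast of 2.20 Å for C6-C7 is 0.08 Å shorter than the calculated value and counts as a hit.

The second new bond comes next. The structure places N3-C9 at 2.17 Å. The forecast of 2.45 Å for N3-C9 is 0.28 Å longer than the calculated value. The forecast that C6-C7 would be shorter than N3-C9 at the transition state does not hold. The closed ring then has C6-C7 at 1.52 Å at the product end of the path and N3-C9 at 1.40 Å.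

What does it cost to reach this geometry? The level is ωB97M-V/def2-TZVP//B3LYP-D3(BJ)/def2-SVP in the gas phase, the energies are given in electronic energy and a barrier is counted from the complex of the two partners, unless something else is named. The opening expense lies in the shapes of the partners, with 13.1 kcal/mol of electronic energy to distort partner A into its transition-state shape at B3LYP-D3(BJ)/def2-SVP in the gas phase and 8.8 kcal/mol of electronic energy to distort partner B into its transition-state shape at B3LYP-D3(BJ)/def2-SVP in the gas phase. The electronic distortion energy of partner B at B3LYP-D3(BJ)/def2-SVP in the gas phase, 8.8 kcal/mol, is smaller than that of partner A, 13.1 kcal/mol. Against this expense stands an electronic interaction energy of -15.3 kcal/mol between the two distorted partners at the transition state at B3LYP-D3(BJ)/def2-SVP in the gas phase. The 13.1 kcal/mol of electronic energy to distort partner A, the 8.8 kcal/mol of electronic energy to distort partner B and the electronic interaction energy of -15.3 kcal/mol between them add up to the barrier of 6.6 kcal/mol in electronic energy above the separated molecules at B3LYP-D3(BJ)/def2-SVP in the gas phase.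

For the step itself the calculation gives a barrier of 14.2 kcal/mol above the complex of the two partners, in electronic energy at ωB97M-V/def2-TZVP//B3LYP-D3(BJ)/def2-SVP in the gas phase. The blind forecast of 21.0 kcal/mol for the barrier in electronic energy above the complex of the two partners at ωB97M-V/def2-TZVP//B3LYP-D3(BJ)/def2-SVP in the gas phase lies 6.8 kcal/mol over the calculated value. The full path carries a -57.0 kcal/mol reaction energy between the minima at the two ends of the path, in electronic energy at ωB97M-V/def2-TZVP//B3LYP-D3(BJ)/def2-SVP in the gas phase.

How far have the bonds come at the saddle point? The bond orders are of Wiberg's kind, in the IAO basis and the charges are IAO charges, at B3LYP-D3(BJ)/def2-SVP. The two new bonds show a C6-C7 bond order of 0.27 at the transition state and an N3-C9 bond order of 0.30. Beside them stand a C6-N8 bond order of 1.46 and a C7-C9 bond order of 2.47. Charge has moved between the molecules as well: partner A has given up 0.06 e of charge at the transition state, and partner B has taken up 0.06 e of charge at the transition state. C6-C7 has covered 27% of the way to its product bond order at the transition state, and N3-C9 has covered 27% of the way to its product bond order. At the transition state, N3-C9 and C6-C7 are about equally far along, with a synchronicity of 1.00 at the transition state. The two forming bonds have made 27% of their change in bond order on average at the transition state. The blind forecast that the transition state would be central does not hold: this is an early transition state.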